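Bonds to settle for `C/[CH:7]=[CH:9]\CO.N[C:4](=O)[OH:1]>>C[CH:7]([C:4](N)=O)[CH:9](CO)[OH:1]`: make C7-C4 and C9-O1, break C4-O1.

In this step, as in every member of its class, a carbon-carbon bond forms, a carbon-oxygen bond forms, a carbon-oxygen bond breaks and a carbon-carbon double bond becomes a single bond; the members are steps that start from two molecules, all from a public data set and recomputed here. In the steps of one class the same bonds change and the same ones share an atom; the members have at most 10 non-hydrogen atoms.

The alkene partner is a four-carbon allylic alcohol, drawn cis about its one double bond. That double bond joins C7 and C9, and each of these two carbons carries one hydrogen. C7 also bears a methyl group; C9 also bears a hydroxymethyl group, whose oxygen stands one atom away from C9 and has no label. The other partner is carbamic acid. Its central carbon C4 bears an amino group, a carbonyl oxygen and the hydroxyl oxygen O1, and O1 carries the acid's one hydroxyl hydrogen. C4-O1 is the single bond that joins the hydroxyl group to that carbon. C4-O1 breaks, C7-C4 forms on one alkene carbon, C9-O1 forms on the other, and C9-C7 drops to a single bond. At the saddle point the reacting atoms C7, C4, O1 and C9 form a ring of four atoms. The product is a primary amide with a diol unit: C7 now bears the amide carbon C4, and C9 now bears the hydroxyl group of O1. Both C7 and C9 are stereocentres in the product, which is drawn with no configuration at either.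

On geometries from B3LYP-D3(BJ)/def2-SVP throughout: electronic energies in the gas phase, with barriers from the separated molecules. The barrier of this step: 63.5 kcal/mol at B3LYP/def2-SVP; 55.8 kcal/mol at B3LYP-D3(BJ)/def2-SVP; the move, -7.7 kcal/mol. The 179 steps of its class computed alike show -6.4 kcal/mol in the median for that change, eight of ten between -8.1 kcal/mol and -5.2 kcal/mol: this step lies inside that span. The barrier at B3LYP-D3(BJ)/def2-SVP of a next step computed alike is estimated by its barrier at B3LYP/def2-SVP with the class's median added, give or take 1.7 kcal/mol: the sum lay that near in eight of ten or more of the steps counted. Left as it stands, this step's 63.5 kcal/mol at B3LYP/def2-SVP lies 7.7 kcal/mol from its barrier at B3LYP-D3(BJ)/def2-SVP; adding the median gives 57.1 kcal/mol and leaves 1.3 kcal/mol: within the allowance. The 179 steps counted include this step.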